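A: Take the reactant, `O=[S@:5](c1cccc(Cl)c1)[O:4][CH2:2][CH:1]=[CH2:3]`. S5 carries a doubly bonded oxygen, a chlorophenyl ring with its chlorine meta to sulfur, and O4. O4 is bonded to the methylene carbon C2. Next to C2 stands C1, which holds one hydrogen and is double-bonded to the terminal methylene carbon C3.

B: And on the other side of the arrow?

A: The other side is `O=[S@@:5](c1cccc(Cl)c1)([CH2:3][CH:1]=[CH2:2])=[O:4]`. S5 keeps its doubly bonded oxygen and its chlorophenyl ring, O4 is now doubly bonded to S5, and S5 is now bonded to C3. The carbon-carbon double bond now lies between C1 and C2, and C2 is the terminal methylene carbon.

B: So the three carbons stay joined in a chain, and sulfur ends up on the opposite end of it. Which bonds change as drawn?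

A: C3-S5 forms and C2-O4 breaks. C1-C2 rises to a double bond, C3-C1 drops to a single bond, and O4-S5 rises to a double bond. The aryl ring and its chlorine are drawn alike on both sides.

B: What is the step called?

A: The step drawn here, read from left to right, is a [2,3] rearrangement of an allyl sulfinate to an allyl sulfone.

B: The atoms to keep in view are then C2, O4, C3 and S5. What shape do the reacting atoms take at the transition state?

A: They form a ring of five atoms. A note on the numbers: unless something else is named, an energy here is an electronic energy at B3LYP-D3(BJ)/def2-SVP in the gas phase, and a barrier is counted from the minimum at the reactant end of the path. For the bonds, the charges are IAO charges and the bond orders are of Wiberg's kind, in the IAO basis.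

B: Then C2-O4 and C3-S5. What are their lengths and orders on the climb?

A: 25% into the stretch of the path in which the bonds change, the electronic energy at B3LYP-D3(BJ)/def2-SVP in the gas phase stands at 31.6 kcal/mol above the minimum at the reactant end of the path; C3-S5 is 2.59 Å long (bond order 0.14), C2-O4 is 1.88 Å long (0.56).

B: How high is the barrier?

A: The calculation gives a barrier in electronic energy above the minimum at the reactant end of the path at B3LYP-D3(BJ)/def2-SVP in the gas phase that comes to 33.4 kcal/mol. Beside it stands a barrier in electronic energy above the minimum at the reactant end of the path at ωB97M-V/def2-TZVP//B3LYP-D3(BJ)/def2-SVP in the gas phase that comes to 34.8 kcal/mol.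

B: Where does the transition state lie?

A: The transition state comes at 36% of the stretch of the path in which the bonds change. As for the bonds, the two forming and breaking bonds have made 46% of their change in bond order at the transition state, on average: by that measure (under 40% early, over 60% late) it is central; where it lies on the way, in per cent of the stretch, is another measure.

B: Do the two bonds change together or one after the other?

A: Along the path C2-O4 changes before C3-S5. In figures, C2-O4 reaches half of its change at 30% of the stretch of the path in which the bonds change, and C3-S5 reaches half of its change at 55% of that stretch. The path runs in one stage.

B: What do C3-S5 and C2-O4 look like beyond the transition state?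

A: 96% into the stretch of the path in which the bonds change, the electronic energy at B3LYP-D3(BJ)/def2-SVP in the gas phase stands at 13.9 kcal/mol above the minimum at the reactant end of the path; C3-S5 is 1.98 Å long (bond order 0.66), C2-O4 is 2.64 Å long (0.03). The point at 96% of that stretch is not the path's end: its energy stands 12.3 kcal/mol above the minimum at the product end of the path. The calculation finds a reaction energy of 1.6 kcal/mol in electronic energy between the minima at the two ends of the path at B3LYP-D3(BJ)/def2-SVP in the gas phase. Oxidised sulfur needs a larger basis than def2-SVP. On the same geometries the more reliable ωB97M-V/def2-TZVP gives this step a reaction energy of -12.1 kcal/mol. In electronic energy the step is therefore downhill, not uphill.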